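The step is drawn as `O=C(C(F)(F)F)/[CH:9]=[S+:7]/[O-:2].CCOC[C:4]#[CH:3]>>CCOC[C:4]1=[CH:3][C@H:9](C(=O)C(F)(F)F)[S:7][O:2]1`. C9 carries one hydrogen and a carbonyl group, and the carbon of that carbonyl group bears the trifluoromethyl group. C9 is double-bonded to S7, which has a formal positive charge and carries O2 with a formal negative charge. In the alkyne, C3 is the terminal carbon with its hydrogen, and C4 carries a methylene group that bears an ethoxy group.

Which bonds must change? C9-C3 and O2-C4 are the two new bonds, and the product holds a ring of five atoms: O2, S7, C9, C3 and C4. C9-S7 drops to a single bond. C3-C4 is drawn triple on the left and double on the right. The step drawn here, read from left to right, is a 1,3-dipolar cycloaddition of a sulfine (a thiocarbonyl oxide) to an alkyne. This sulfine has two forms, and this step starts from the one with the larger group on carbon across from the oxygen; its barrier and reaction energy count from that form alone.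

Where do the structures behind the energies come from? The saddle point and the minima on both sides were optimised at B3LYP-D3(BJ)/def2-SVP, and every other level here is a single point on those geometries. Three questions stay open. What barrier does each level give? What reaction energy does each level give? How far does each barrier lie from the value at the level of the geometry?

From here on, energies are given in electronic energy at B3LYP-D3(BJ)/def2-SVP in the gas phase and a barrier is counted from the separated molecules, unless something else is named.

Start with the barrier. For this step the calculation gives a 9.5 kcal/mol barrier at B3LYP-D3(BJ)/def2-SVP in the gas phase, in electronic energy, above the separated molecules. A single point on the same saddle point yields a 9.1 kcal/mol barrier at PBE0-D3(BJ)/def2-SVP//B3LYP-D3(BJ)/def2-SVP in the gas phase, in electronic energy, above the separated molecules. The next single point yields a 13.0 kcal/mol barrier at M06-2X/6-31G(d)//B3LYP-D3(BJ)/def2-SVP in the gas phase, in electronic energy, above the separated molecules. The remaining one yields a 23.2 kcal/mol barrier at ωB97X-D/def2-TZVP//B3LYP-D3(BJ)/def2-SVP in the gas phase, in electronic energy, above the separated molecules.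

What reaction energy belongs to each level? Closing the ring comes with a reaction energy of -67.4 kcal/mol at B3LYP-D3(BJ)/def2-SVP in the gas phase, in electronic energy, between the separate, relaxed molecules of the two sides. The single points, in the same order, begin with a reaction energy of -75.1 kcal/mol at PBE0-D3(BJ)/def2-SVP//B3LYP-D3(BJ)/def2-SVP in the gas phase, in electronic energy, between the separate, relaxed molecules of the two sides. Next comes a reaction energy of -71.6 kcal/mol at M06-2X/6-31G(d)//B3LYP-D3(BJ)/def2-SVP in the gas phase, in electronic energy, between the separate, relaxed molecules of the two sides. The remaining one is a reaction energy of -53.3 kcal/mol at ωB97X-D/def2-TZVP//B3LYP-D3(BJ)/def2-SVP in the gas phase, in electronic energy, between the separate, relaxed molecules of the two sides.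

How far, then, does each barrier lie from the value at the level of the geometry? Taking the levels in the same order, going from B3LYP-D3(BJ)/def2-SVP to PBE0-D3(BJ)/def2-SVP//B3LYP-D3(BJ)/def2-SVP, in electronic energy in the gas phase, moves the barrier, counted from the separated molecules, by 0.4 kcal/mol: the two values count as about the same. Next, going from B3LYP-D3(BJ)/def2-SVP to M06-2X/6-31G(d)//B3LYP-D3(BJ)/def2-SVP, in electronic energy in the gas phase, raises the barrier, counted from the separated molecules, by 3.5 kcal/mol. Finally, going from B3LYP-D3(BJ)/def2-SVP to ωB97X-D/def2-TZVP//B3LYP-D3(BJ)/def2-SVP, in electronic energy in the gas phase, raises the barrier, counted from the separated molecules, by 13.7 kcal/mol.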